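`C[N+:2]([C-:9](c1ccccc1F)[CH:7]=[CH2:3])=[CH2:8]>>C[N:2]1[C:9](c2ccccc2F)=[CH:7][CH2:3][CH2:8]1`

`C[N+:2]([C-:9](C1CCC1)[CH:7]=[CH2:3])=[CH2:8]>>C[N:2]1[C:9](C2CCC2)=[CH:7][CH2:3][CH2:8]1`

The pair shown is made of two reactions of a single class: from left to right as drawn, a 1,5-electrocyclisation of a C-vinyl azomethine ylide each time.

The single change between the two reactions is the group on C9: the 2-fluorophenyl member carries a benzene ring with fluorine on the carbon next to the point of attachment, and the cyclobutyl member carries a saturated four-membered carbon ring joined through one of its ring carbons. On each left-hand side stands an open-chain molecule with formal charges: N2 bears the positive charge and C9 the negative one. N2 is joined by a double bond to the methylene carbon C8 and by a single bond to C9, and C9 bears a vinyl unit, C7 double-bonded to the terminal C3. On each right-hand side stands an uncharged five-membered ring with one nitrogen atom. The ring runs N2, C9, C7, C3, C8 and back to N2. One account of the bonds serves both members. The new bond is C8-C3, which closes the ring, and no bond between two atoms is lost. N2-C8 drops to a single bond, C7-C3 drops to a single bond, and C9-C7 rises to a double bond. The changed group sits directly on C9 on both sides: on an atom whose bond changes, next to N2 and C7, while C9 itself is no end of the new bond C8-C3.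

The reaction energies compared are electronic ones, for the gas phase; one definition serves both members: right-hand side less left-hand side, taken between the reactant and the product, each at its lowest located minimum; reactants and products keep the structures optimised at B3LYP-D3(BJ)/def2-SVP, at whichever level their energy is computed; which member has the lower, that is the more negative, reaction energy is said only for differences above 1.0 kcal/mol. Taken at B3LYP-D3(BJ)/def2-SVP, the reaction energy is -36.6 kcal/mol in the 2-fluorophenyl member's case and -41.9 kcal/mol in the cyclobutyl member's; the cyclobutyl member's reaction energy is the lower of the two, by 5.3 kcal/mol. For the reaction energy at B3LYP-D3(BJ)/def2-TZVP the calculation returns -34.6 kcal/mol for the 2-fluorophenyl member and -39.1 kcal/mol for the cyclobutyl member; the difference comes to 4.5 kcal/mol, and the lower value belongs to the cyclobutyl member. Run the cyclobutyl member's reaction forwards and the 2-fluorophenyl member's backwards, on paper: the energy of that exchange is the cyclobutyl member's reaction energy less the 2-fluorophenyl member's. On going from B3LYP-D3(BJ)/def2-SVP to B3LYP-D3(BJ)/def2-TZVP the reaction energy of the 2-fluorophenyl member shifts by +2.0 kcal/mol, the one of the cyclobutyl member by +2.8 kcal/mol; the difference was -5.3 kcal/mol and becomes -4.5 kcal/mol: a change of 0.8 kcal/mol. For this class the count runs over 122 pairs, which draw on 78 reactions: this change of level shifts a reaction energy by 2.8 kcal/mol and the difference within a pair by 0.3 kcal/mol, median sizes; in eight pairs out of ten the difference changes by at most 0.6 kcal/mol; ranking is possible at B3LYP-D3(BJ)/def2-SVP for 107 pairs: at B3LYP-D3(BJ)/def2-TZVP the ranking comes out the same in 102, opposite in none, too close to call in 5; this pair was itself counted. Given a further pair from this class, take the difference as it stands at B3LYP-D3(BJ)/def2-SVP and use that value at B3LYP-D3(BJ)/def2-TZVP: eight pairs out of ten stay within 0.6 kcal/mol; of the 107 ranked pairs the ranking survives in 102; the 0.3 kcal/mol of a difference compares with 2.8 kcal/mol for a reaction energy on its own: at least double; what is measured is the change of level, not the error of either level. This pair: a change of 0.8 kcal/mol in the difference, outside the 0.6 kcal/mol that covers eight pairs in ten; at B3LYP-D3(BJ)/def2-SVP as at B3LYP-D3(BJ)/def2-TZVP, the lower reaction energy belongs to the cyclobutyl member.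

How often such an estimate holds was counted on some computed cases of the class; for further cases it may hold less often.

B3LYP-D3(BJ)/def2-TZVP puts the reaction energies too high: on the same geometries ωB97M-V/def2-TZVP gives -44.7 kcal/mol for the 2-fluorophenyl member and -49.3 kcal/mol for the cyclobutyl member.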